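Bonds to sort out in `C[CH:7]=[O:6].C[NH:9][CH2:8]C>>C/[N:9]=[CH:8]/C.C[CH2:7][OH:6]`: C7-H8 and O6-H9 to make, H8-C8 and H9-N9 to break. What changes in this step is this: a carbon-hydrogen bond forms, a hydrogen-oxygen bond forms, a carbon-hydrogen bond breaks, a hydrogen-nitrogen bond breaks, a carbon-nitrogen single bond becomes a double bond and a carbon-oxygen double bond becomes a single bond; the class of this step holds steps that start from two molecules, taken from a public data set and computed anew, that share one pattern of such changes with it. In the steps of one class the same bonds change and the same ones share an atom; the members have at most 9 non-hydrogen atoms.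

One molecule is acetaldehyde, `C[CH:7]=[O:6]`: C7 is the carbonyl carbon, with a methyl group and one hydrogen on it, and O6 is the carbonyl oxygen, bound to C7 alone. The other is ethyl methyl amine, `C[CH2:8][NH:9]C`, a secondary amine. N9 carries a methyl group, the hydrogen H9 and the ethyl group, joined through C8. C8 is the methylene carbon of that ethyl group: it bears a methyl group, H8 and one further hydrogen. H8 and H9 are on neighbouring atoms of the amine, C8 and N9, and C7 and O6 are neighbours in the aldehyde. At the saddle point the reacting atoms form a ring of six atoms. The amine ends as the imine `C/[CH:8]=[N:9]/C`: C8-N9 rises to a double bond, C8 keeps one hydrogen, N9 has none, and the two methyl groups are drawn trans across the new double bond. The aldehyde ends as ethanol, `C[CH2:7][OH:6]`: C7-O6 drops to a single bond, with H8 new on C7 and H9 new on O6 as the hydroxyl hydrogen.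

Barriers from the separated molecules, in electronic energy, in the gas phase, on geometries optimised at B3LYP-D3(BJ)/def2-SVP. Between M06-2X/def2-TZVP and ωB97M-V/def2-TZVP this step's barrier moves by +1.3 kcal/mol: from 32.5 kcal/mol to 33.8 kcal/mol. In its class, 47 steps computed alike, the same change comes to +1.3 kcal/mol in the median and to between +0.7 kcal/mol and +2.2 kcal/mol in eight of ten: this step lies inside that span. For a next step computed alike expect the barrier at ωB97M-V/def2-TZVP within 0.9 kcal/mol of its barrier at M06-2X/def2-TZVP plus the class's median: eight of ten or more of the counted steps lay inside. If nothing is added, this step's barrier at M06-2X/def2-TZVP is 1.3 kcal/mol off the one at ωB97M-V/def2-TZVP; adding the median gives 33.8 kcal/mol and leaves 0.0 kcal/mol: within the allowance. This step belongs to the 47 steps counted.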